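What could the forecaster see, and what not? It saw the drawn structures and the bonds that change, and it saw no computed number. The drawn reaction is `CC[C:2](C)=[N+:6]=[N-:1].COC(OC)[C:7]#[CH:4]>>CC[C@@:2]1(C)[N:6]=[N:1][CH:4]=[C:7]1C(OC)OC`. As drawn, from left to right, this step is a 1,3-dipolar cycloaddition of a diazo compound to an alkyne. Partner A is `CC[C:2](C)=[N+:6]=[N-:1]`, which bears N1, C2 and N6, and partner B is `[CH:4]#[C:7]C(OC)OC`, which bears C4 and C7. C2 carries an ethyl and a methyl group and is bonded to N6, which is bonded to the terminal N1. C7 carries the acetal group with its two methoxy groups, and C4 is the bare alkyne end with its hydrogen. Two bonds form, C2-C7 and N1-C4, and the product is a five-membered ring of C2, N6, N1, C4 and C7.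

What can be argued from that alone? The forecaster reasoned that the ethyl and methyl groups should make C2 nucleophilic. It reasoned that the acetal group should polarise the alkyne and make C7 the better acceptor, which is probably mistaken, since such a group tends to make the far carbon, C4, the better acceptor. On the forecaster's premise, C2 would then attack C7, and N1 would close onto C4. The forecaster expected C2-C7 to stand shorter than N1-C4 at the transition state, since the carbon end should lead. The forecaster thought that the groups on C2 and C7 should meet across that bond and hold it a bit longer than in a plain case. It thought that this contact should raise the barrier somewhat. The forecaster argued that bringing two molecules together should put a large entropy cost on the free energy barrier. The forecaster judged that the step should be strongly exergonic, and it inferred that the transition state should sit early with both forming bonds still long.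

Each of these claims needs a number, and the height of the climb comes first. Energies are given in free energy (harmonic, 1 M) at ωB97M-V/def2-TZVP//B3LYP-D3(BJ)/def2-SVP in the gas phase and a barrier is counted from the separated molecules, unless something else is named. The calculation opens with a barrier of 5.3 kcal/mol at B3LYP-D3(BJ)/def2-SVP in the gas phase, in electronic energy, above the separated molecules. The climb that matters here comes out as a barrier of 22.0 kcal/mol at ωB97M-V/def2-TZVP//B3LYP-D3(BJ)/def2-SVP in the gas phase, in free energy (harmonic, 1 M), above the separated molecules. The blind forecast of 26.0 kcal/mol for the barrier in free energy (harmonic, 1 M) above the separated molecules at ωB97M-V/def2-TZVP//B3LYP-D3(BJ)/def2-SVP in the gas phase proved 4.0 kcal/mol too high. The step as a whole carries a -46.0 kcal/mol reaction energy at ωB97M-V/def2-TZVP//B3LYP-D3(BJ)/def2-SVP in the gas phase, in free energy (harmonic, 1 M), between the separate, relaxed molecules of the two sides.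

What is paid at the top of that climb? The electronic distortion energy of partner A at B3LYP-D3(BJ)/def2-SVP in the gas phase, 13.9 kcal/mol, is larger than that of partner B, 10.8 kcal/mol. Against that cost stands an electronic interaction energy of -19.3 kcal/mol between the two distorted partners at the transition state at B3LYP-D3(BJ)/def2-SVP in the gas phase. And which pair of frontier orbitals lies nearer in energy? The gap from the HOMO of partner A to the LUMO of partner B at B3LYP-D3(BJ)/def2-SVP, 6.0 eV, is smaller than the gap from the HOMO of partner B to the LUMO of partner A at B3LYP-D3(BJ)/def2-SVP, 6.4 eV.

Next, what kind of path is this, and is the saddle point a true one? Along the path the bonds change in one stage, and the saddle point carries a single imaginary frequency of 391i cm-1.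

Then the geometry, one bond at a time. The saddle point shows a C2-C7 distance of 2.34 Å at the transition state. On this bond, the forecast of 2.28 Å for C2-C7 proved 0.06 Å too short, which counts as a hit. The other forming bond has an N1-C4 distance of 2.30 Å. The forecast of 2.55 Å for N1-C4 proved 0.25 Å too long. For scale, the path ends with a C2-C7 distance of 1.51 Å at the product end of the path and an N1-C4 distance of 1.43 Å.

Lengths alone leave open how much bonding exists at the saddle point, so one definition is needed. The bond orders are of Wiberg's kind, in the IAO basis and the charges are IAO charges, at B3LYP-D3(BJ)/def2-SVP. How far have the bonds come? The forming bonds show a bond order of 0.26 for C2-C7 at the transition state and a bond order of 0.26 for N1-C4. Within the partners the calculation has a bond order of 1.31 for C2-N6, a bond order of 2.58 for C7-C4 and a bond order of 2.27 for N6-N1. C2-C7 stands at 26% of its change in bond order, and N1-C4 stands at 23% of its change in bond order. On average the two forming bonds stand at 24% of their change in bond order. As for the place of the saddle point along the path, the blind forecast that the transition state would be early holds: the transition state is early.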